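The drawing to work from is `CCO[C:10]1=[C:9](C(=O)OC)[C:4](=[O:7])[C:8](=[O:3])[N:6]1C>>CCO/[C:10]([C:9](C(=O)OC)=[C:4]=[O:7])=[N:6]\C.[C-:8]#[O+:3]`. The molecule on the left is built on a five-membered ring with one nitrogen in it. N6 carries a methyl group and is bonded to C8, and C8 carries the carbonyl oxygen O3. Next door, C4 carries its own carbonyl oxygen O7, so two carbonyl carbons sit side by side in the ring. C9 holds the methyl ester group. C10 holds the ethoxy group and closes the ring back onto N6, and C9 and C10 share the ring's double bond.

As drawn, from left to right, this step is a loss of carbon monoxide from a pyrrole-2,3-dione to an imidoylketene.

Compare the two sides of the drawing. C8 leaves the ring with O3 as a small molecule of its own, so N6-C8 breaks and C8-C4 breaks. On the remaining chain, N6-C10 rises to a double bond, C9-C10 drops to a single bond, and C4-C9 rises to a double bond, while in the departing carbon monoxide C8-O3 rises to a triple bond.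

As someone planning to use this step, I have three questions. How high is the barrier? From which point on the energy profile is it counted? And how far does the number move when only the method for the energy changes?

The ground rules for the count come now: barriers are counted from the reactant at its lowest located minimum; unless something else is named they are given in electronic energy, in the gas phase, at ωB97M-V/def2-TZVP//B3LYP-D3(BJ)/def2-SVP. The calculation gives this step a 43.6 kcal/mol barrier in electronic energy above the reactant at its lowest located minimum at ωB97M-V/def2-TZVP//B3LYP-D3(BJ)/def2-SVP in the gas phase.

The left side is one molecule, with two partners nowhere in the picture. The path does have a minimum of its own at the reactant end, and that gives a second place to start counting. Counted from there, the saddle point carries a 43.6 kcal/mol barrier in electronic energy above the minimum at the reactant end of the path at ωB97M-V/def2-TZVP//B3LYP-D3(BJ)/def2-SVP in the gas phase.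

Now the method. The structures stay fixed for this comparison, and only the energy is worked out again on them. Keeping the structures of the saddle point and of the minima on both sides as B3LYP-D3(BJ)/def2-SVP gave them, the barrier in electronic energy above the reactant at its lowest located minimum in the gas phase is 46.7 kcal/mol at B3LYP-D3(BJ)/def2-SVP, 41.8 kcal/mol at B3LYP-D3(BJ)/def2-TZVP, 45.0 kcal/mol at M06-2X/6-31G(d), 52.9 kcal/mol at ωB97X-D/def2-SVP and 43.6 kcal/mol at ωB97M-V/def2-TZVP.

Each change of method can also be held against the level that produced the geometries. Which way does each one push the number? For the method closest to the original, set against B3LYP-D3(BJ)/def2-SVP, B3LYP-D3(BJ)/def2-TZVP//B3LYP-D3(BJ)/def2-SVP lowers the barrier, counted from the reactant at its lowest located minimum, by 4.9 kcal/mol, both in electronic energy in the gas phase. The next comparison runs the same way: set against B3LYP-D3(BJ)/def2-SVP, M06-2X/6-31G(d)//B3LYP-D3(BJ)/def2-SVP lowers the barrier, counted from the reactant at its lowest located minimum, by 1.7 kcal/mol, both in electronic energy in the gas phase. In the remaining one, set against B3LYP-D3(BJ)/def2-SVP, ωB97X-D/def2-SVP//B3LYP-D3(BJ)/def2-SVP raises the barrier, counted from the reactant at its lowest located minimum, by 6.2 kcal/mol, both in electronic energy in the gas phase.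

That leaves the question of where the step leads, with the ring gone and the two products apart.

The path has a reaction energy of 37.7 kcal/mol in electronic energy between the minima at the two ends of the path at B3LYP-D3(BJ)/def2-SVP in the gas phase.

The step shows a reaction energy of 28.4 kcal/mol in electronic energy between the minima at the two ends of the path at ωB97M-V/def2-TZVP//B3LYP-D3(BJ)/def2-SVP in the gas phase.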